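`C(C(C)(C)C)#CCCC[N:4](C)Cc1c2ccccc2ccc1.[CH3:3][Br:9]`

Two bonds are on our board, N4-C3 and C3-Br9, in this reaction: `C(C(C)(C)C)#CCCC[N:4](C)Cc1c2ccccc2ccc1.[CH3:3][Br:9]>>CC(C)(C)C#CCCC[N+:4](Cc1c2ccccc2ccc1)(C)[CH3:3].[Br-:9]`. N4-C3 forms and C3-Br9 breaks. What happens here is a displacement of halide from an alkyl halide by a tertiary amine.

Let us read the structures slowly. In the substrate, N4 bears three carbon groups: a methyl group, a naphthylmethyl group, and a chain of three methylene groups that runs to a carbon-carbon triple bond capped by a tert-butyl group. C3 is the methyl carbon of the bromomethane. In the product, N4 bears four carbon groups and a formal positive charge, and Br9 stands alone as bromide with a formal negative charge.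

Now, how high is the barrier of this step? Which kind of energy do we write on the board, and from which zero do we count it? We need one convention to begin with: counting starts at the separated molecules, in gas-phase electronic energy, where nothing else is named. The source of the energies and structures is a neural network potential named OrbMol v2. On that footing, the saddle point of our step has a barrier that comes to 20.4 kcal/mol above the isolated molecules, in electronic energy. The path started from a single initial conformer.

The treatment of low modes after Grimme gives each vibration an entropy between that of a harmonic oscillator and that of a free rotor, the softer the vibration the closer to the rotor, while zero-point energy and enthalpy stay harmonic. The barrier from the separated molecules grows by 14.3 kcal/mol once free energy (Grimme's treatment of low modes, 298 K, 1 atm) is used instead of electronic energy. The same saddle point now carries a barrier that comes to 34.7 kcal/mol above the isolated molecules, in free energy.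

What about the zero itself? We have two partners on the board, the substrate and the bromomethane, and they offer us two places to begin the count. From the partners' complex the electronic barrier is 6.3 kcal/mol higher than from the isolated molecules. Written out for our saddle point, that is a barrier that comes to 26.7 kcal/mol above the two partners' complex, in electronic energy. The free-energy entry beside it is a barrier that comes to 28.3 kcal/mol above the complex of the two partners, in free energy. The potential was trained to match ωB97M-V with def2-TZVPD.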